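The question: in `C=CC[N+:5](=[CH2:9])[O-:6].C/[CH:8]=[CH:2]/C=O>>C=CC[N:5]1[CH2:9][C@@H:8](C)[C@H:2](C=O)[O:6]1`, which bonds are made and which are broken between the labelled atoms, and what barrier does the step carry?

As drawn, from left to right, this step is a 1,3-dipolar cycloaddition of a nitrone to an alkene.

Two bonds have to be made: C9-C8 forms between the methylene carbon of the nitrone and the alkene carbon C8, and O6-C2 forms between the nitrone oxygen and the alkene carbon C2. Of the double bonds drawn in the two reactants, C9-N5 drops to a single bond and C8-C2 drops to a single bond. In the nitrone, N5 bears an allyl group and carries the formal positive charge, O6 carries the formal negative charge, and C9 is a methylene end. The alkene partner is an aldehyde with a trans double bond: C8 bears a methyl group and a hydrogen, and C2 bears a formyl group and a hydrogen. In the product, N5 and O6 bear no formal charge, and N5, C9, C8, C2 and O6 stand in that order in a ring of five atoms, an isoxazolidine. C8 and C2 are stereocentres in this ring as drawn.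

The barriers told here are electronic energies, all at B3LYP-D3(BJ)/def2-SVP; every barrier is taken from the separated molecules; the structures are the gas-phase ones throughout, and a solvent model is laid on them in single-point calculations. The barrier of this step is 6.3 kcal/mol in a conductor-like polarizable continuum model of acetonitrile, 5.7 kcal/mol in the SMD (solvation model based on density) continuum model of acetonitrile, and the shift is -0.6 kcal/mol. Among the steps counted for the class, 513 in all, eight of ten shifts lie from -1.0 kcal/mol to -0.1 kcal/mol, around a median of -0.6 kcal/mol; this step belongs to those counted and lies within that span. As for a further step of this class, the barrier in the SMD model of acetonitrile is estimated as the one in the conductor-like model of acetonitrile less 0.6 kcal/mol; the margin on that is 0.5 kcal/mol (so far does the span reach from its median); what the margin covers is the shift's spread among the counted steps, not a model's error; at 0.5 kcal/mol the margin is over half of the median's 0.6 kcal/mol: the rule says which way the barrier shifts rather than how far. Put to this step, the rule gives 6.3 kcal/mol less 0.6 kcal/mol, or 5.7 kcal/mol: to the tenth the barrier computed in the SMD model of acetonitrile; without the 0.6 kcal/mol of the rule the gap is 0.6 kcal/mol.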